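`c1cc(C[S:8][O:1][CH2:7][C:9]#[CH:6])co1`

The bonds at issue are C6-S8 and C7-O1 in `c1cc(C[S:8][O:1][CH2:7][C:9]#[CH:6])co1>>c1cc(C[S@:8]([CH:6]=[C:9]=[CH2:7])=[O:1])co1`. As drawn, from left to right, this step is a [2,3]-sigmatropic rearrangement of a propargylic sulfenate to an allenyl sulfoxide. On the left stands the sulfenate `[CH:6]#[C:9][CH2:7][O:1][S:8]Cc1ccoc1`. Its sulfur, S8, has two neighbours: O1, and a methylene group that links it to a furan ring at a ring carbon not bonded to the ring oxygen. O1 is bonded to the methylene carbon C7, and C7 to C9, the inner carbon of a terminal alkyne whose outer carbon, C6, carries one hydrogen. On the right stands the allenyl sulfoxide `[CH2:7]=[C:9]=[CH:6][S@:8](=[O:1])Cc1ccoc1`, with S8 drawn as a stereocentre bearing O1, C6 and the furan-linked methylene group. C6-S8 forms, and C7-O1 breaks, so O1 is bonded to S8 alone. O1-S8 rises to a double bond, and C9-C7 rises to a double bond as well. C6-C9 is a triple bond on the left and a double bond on the right. C9, bonded to no hydrogen, is the central carbon of the allene, with C6 as its sulfur-bearing end and C7 as its methylene end.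

One set of geometries, optimised at B3LYP-D3(BJ)/def2-SVP, serves both levels; the comparison is of electronic energies in the gas phase; each reaction energy is taken between the reactant and the product, each at its lowest located minimum. The reaction energy of this step is 2.6 kcal/mol at B3LYP-D3(BJ)/def2-SVP, -4.4 kcal/mol at ωB97M-V/def2-TZVP, a shift of -7.0 kcal/mol; the two levels give the reaction energy opposite signs. Over 89 counted steps of this class, shifts run from -9.2 kcal/mol to -6.7 kcal/mol in eight cases of ten, with a median of -7.8 kcal/mol; among those counted, this step lies inside that span. On a further step of the class, take 7.8 kcal/mol off the value at B3LYP-D3(BJ)/def2-SVP, and the result estimates its reaction energy at ωB97M-V/def2-TZVP, usually to within 1.4 kcal/mol (how far the span above reaches from its median); that margin is on the change of level alone. For this step the rule yields 2.6 kcal/mol less 7.8 kcal/mol, that is -5.2 kcal/mol; at ωB97M-V/def2-TZVP the calculation gives -4.4 kcal/mol, a gap of 0.8 kcal/mol, inside the margin.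

How often such an estimate holds was counted on some computed cases of the class; for further cases it may hold less often.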